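`N#C[C:5]#[N+:2][O-:3].CSC1=CC(=O)[CH:4]=[CH:1]C1=O`

The bonds that have to be made are C5-C4 and O3-C1, in the reaction `N#C[C:5]#[N+:2][O-:3].CSC1=CC(=O)[CH:4]=[CH:1]C1=O>>CSC1=CC(=O)[C@H:4]2[C:5](C#N)=[N:2][O:3][C@H:1]2C1=O`. The step drawn here, read from left to right, is a 1,3-dipolar cycloaddition of a nitrile oxide to an alkene. In `N#C[C:5]#[N+:2][O-:3]`, C5 carries the cyano group and is triply bonded to N2, and N2 is singly bonded to O3; N2 bears a positive formal charge and O3 a negative one. In `CSC1=CC(=O)[CH:4]=[CH:1]C1=O`, a six-membered carbon ring has two carbonyl groups and two double bonds, and C4 and C1 are the two carbons of the double bond that carries hydrogen on both ends. A methylsulfanyl group stands on the other double bond. C1 is bonded to the carbonyl carbon next to the sulfur-bearing ring carbon, and C4 to the other carbonyl carbon, so the two ends of the reacting double bond differ. C5 ends up bonded to C4 and O3 to C1, and the cyano group stays on C5. C5-N2 drops to a double bond, and C4-C1 drops to a single bond. N2 and O3 carry no formal charge in `CSC1=CC(=O)[C@H]2C(C#N)=NO[C@H]2C1=O`. That structure contains a new five-membered ring fused to the six-membered one. The methylsulfanyl group and both carbonyl groups appear unchanged in it.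

By bond order is meant the Wiberg bond order in the IAO basis, by charge the IAO charge. Energies are given in electronic energy at B3LYP-D3(BJ)/def2-SVP in the gas phase and a barrier is counted from the complex of the two partners, unless something else is named. The quantities to follow along the path are the lengths and bond orders of C5-C4 and O3-C1: the point at 26% of the stretch of the path in which the bonds change has an electronic energy at B3LYP-D3(BJ)/def2-SVP in the gas phase of 13.8 kcal/mol above the complex of the two partners, with 2.25 Å for C5-C4 (bond order 0.22), 2.39 Å for O3-C1 (0.16). Where does the transition state lie on the path? 32% of the stretch of the path in which the bonds change lies before the transition state. Judged by how far the bond changes have come at the transition state, 27% on average (under 40% early, over 60% late), the transition state is early; the per cent of the stretch says where it lies on the way, which is another measure. How high is the barrier to it? The calculation gives a barrier of 14.3 kcal/mol at B3LYP-D3(BJ)/def2-SVP in the gas phase, in electronic energy, above the complex of the two partners. Beside it stands a barrier of 16.2 kcal/mol at ωB97M-V/def2-TZVP//B3LYP-D3(BJ)/def2-SVP in the gas phase, in electronic energy, above the complex of the two partners. Once more the eye goes to C5-C4 and O3-C1: the point at 74% of the stretch of the path in which the bonds change has an electronic energy at B3LYP-D3(BJ)/def2-SVP in the gas phase of 6.1 kcal/mol below the complex of the two partners, with 1.65 Å for C5-C4 (bond order 0.85), 1.96 Å for O3-C1 (0.59). The path goes on beyond the point at 74% of that stretch: the energy there is still 20.0 kcal/mol above the minimum at the product end of the path. The step has a reaction energy of -26.1 kcal/mol at B3LYP-D3(BJ)/def2-SVP in the gas phase, in electronic energy, between the minima at the two ends of the path. On the same geometries the more reliable ωB97M-V/def2-TZVP gives this step a reaction energy of -38.2 kcal/mol.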